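In `COC(=O)C[C:5]#[CH:1].C1CO[BH:2]O1>>COC(=O)C[C:5](=[CH2:1])[B:2]1OCCO1`, C5-B2 and C1-H2 have to form and B2-H2 has to break. The step drawn here, read from left to right, is a hydroboration of an alkyne by a free monomeric borane, boron and hydrogen adding to one side over four centres. Partner A is `[CH:1]#[C:5]CC(=O)OC`, which bears C1 and C5, and partner B is `[BH:2]1OCCO1`, which bears B2 and H2. C5 carries the methylene group that leads on to the ester group, and C1 is the alkyne end with its own hydrogen. Partner B is a five-membered ring. B2 bears H2 beside the two ring oxygens. In the product, C5 holds the boron ring and the chain to the ester group, and C1 is a methylene end.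

Does the path stop at an intermediate between these two ends? The path runs in one stage. How far apart do the reacting atoms stand at the saddle point? The optimised structure has lengths of 1.75 Å for C5-B2 and 1.65 Å for C1-H2 and 1.28 Å for B2-H2 at the transition state. The path opens with a B2-H2 distance of 1.20 Å at the reactant end of the path. In what comes next, by bond order is meant the Wiberg bond order in the IAO basis, by charge the IAO charge, at B3LYP-D3(BJ)/def2-SVP. Which of the two new bonds has come further? At the transition state, C1-H2 is less advanced than C5-B2. In numbers, the bond order of C5-B2 at the transition state, 0.53, is larger than that of C1-H2, 0.20. Where does the saddle point lie between the two ends? C5-B2 has covered 55% of the way to its product bond order at the transition state, and C1-H2 has covered 21% of the way to its product bond order. B2-H2 has covered 34% of the way to its product bond order. On average the three forming and breaking bonds stand at 37% of their change in bond order, and this is an early transition state.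

Which frontier orbital pair lies closer in energy? The gap from the HOMO of partner A to the LUMO of partner B at B3LYP-D3(BJ)/def2-SVP, 8.1 eV, is larger than the gap from the HOMO of partner B to the LUMO of partner A at B3LYP-D3(BJ)/def2-SVP, 7.8 eV.

Energies now enter: energies are given in electronic energy at B3LYP-D3(BJ)/def2-TZVP//B3LYP-D3(BJ)/def2-SVP in the gas phase and a barrier is counted from the separated molecules, unless something else is named. What does it cost to bend each partner into shape? The electronic distortion energy of partner B at B3LYP-D3(BJ)/def2-SVP in the gas phase, 28.3 kcal/mol, is larger than that of partner A, 8.8 kcal/mol. Beside these stands an electronic interaction energy of -9.1 kcal/mol between the two distorted partners at the transition state at B3LYP-D3(BJ)/def2-SVP in the gas phase. How high is the climb? In the calculation, level after level on the same structures (the saddle point and the minima on both sides, from B3LYP-D3(BJ)/def2-SVP), the barrier in electronic energy above the separated molecules in the gas phase reads 27.9 kcal/mol at B3LYP-D3(BJ)/def2-SVP, 38.8 kcal/mol at B3LYP/6-31G(d), 32.8 kcal/mol at M06-2X/def2-TZVP, 32.2 kcal/mol at ωB97X-D/6-311+G(d,p) and 35.5 kcal/mol at B3LYP-D3(BJ)/def2-TZVP. Where does the step end? The calculation finds a reaction energy of -49.8 kcal/mol between the separate, relaxed molecules of the two sides, in electronic energy at B3LYP-D3(BJ)/def2-TZVP//B3LYP-D3(BJ)/def2-SVP in the gas phase.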